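In `N#CC[C:6](CC#N)=[C:4]=O.C[C:8]#[CH:5]>>C[C:8]1=[CH:5][C:4](=O)[C:6]1(CC#N)CC#N`, C6 of the ketene carries two cyanomethyl groups, each a methylene joined to a cyano group, and C4 next to it carries the oxygen; in the alkyne, C8 carries a methyl group and C5 a hydrogen.

As drawn, from left to right, this step is a [2+2] cycloaddition of a ketene with an alkyne to a cyclobutenone.

What is each molecule? The ketene `N#CC[C:6](=[C:4]=O)CC#N` is a chain of C6, C4 and oxygen linked by two double bonds. The alkyne `[CH:5]#[C:8]C` is propyne, with a triple bond between C8 and its terminal partner C5.

And the other side? The product `CC1=CC(=O)C1(CC#N)CC#N` is a single molecule built around a four-membered ring.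

Which bonds are new? C6-C8 forms, joining the substituted end of the ketene to the methyl-bearing alkyne carbon. C4-C5 forms, joining the central ketene carbon to the terminal alkyne carbon.

Which bonds are gone? The drawing parts no pair of atoms; two multiple bonds give way instead. C6-C4 drops to a single bond, and C5-C8, triple in the alkyne, is a double bond in the product.

What surrounds the ketone? C4 is now a ketone carbon flanked by C5 and C6. C6 has four carbon neighbours and no hydrogen.

Reaction energies are differences between the separate, relaxed molecules of the two sides; all energies are electronic energies in the gas phase; the geometries come from B3LYP-D3(BJ)/def2-SVP and stay the same at both levels.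

This step's reaction energy is -42.7 kcal/mol at B3LYP/def2-SVP and -50.2 kcal/mol at B3LYP-D3(BJ)/def2-SVP: the reaction energy shifts by -7.5 kcal/mol.

Among the 76 steps counted for this class, the median shift is -5.5 kcal/mol and eight of ten fall between -7.5 kcal/mol and -4.1 kcal/mol; this step, one of those counted, lies at the lower end of that span.

With a further step of this class in hand, the class's rule gives its reaction energy at B3LYP-D3(BJ)/def2-SVP as the one at B3LYP/def2-SVP less 5.5 kcal/mol, give or take 2.0 kcal/mol (how far the span above reaches from its median); the margin is on the shift between the two levels alone, not on how accurate either level is.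

This step by the rule: -42.7 kcal/mol less 5.5 kcal/mol comes to -48.2 kcal/mol, where B3LYP-D3(BJ)/def2-SVP gives -50.2 kcal/mol, 2.0 kcal/mol away, inside the margin.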